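`C[S:1]C.C#C[CH2:6][N+:3](C)(C)C`

Two bonds change in this step: S1-C6 forms and C6-N3 breaks. The reaction as drawn is `C[S:1]C.C#C[CH2:6][N+:3](C)(C)C>>C#C[CH2:6][S+:1](C)C.C[N:3](C)C`. On the left, S1 is the sulfur of a neutral sulfide and carries two methyl groups. The other partner is a cation: N3 bears the formal positive charge and four carbon substituents, three methyl groups and C6. C6 is a methylene carbon, bonded to N3 on one side and to the carbon-carbon triple bond on the other. On the right, C6 is bonded to S1, which now bears the formal positive charge and three carbon substituents, two methyl groups and C6. N3 stands neutral with its three methyl groups. The formal positive charge stands on a different atom on each side of the arrow. The triple bond is drawn the same on both sides, and so are all the methyl groups. Only one carbon, C6, changes its partner. As drawn, from left to right, this step is a bimolecular transfer of an alkyl group from an onium salt to a sulfide.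

Three atoms carry the story, S1, C6 and N3, and two distances between them carry the change. To follow those distances along the path, energies and bond orders have to be given a footing. What follows is electronic energy at B3LYP-D3(BJ)/ma-def2-SVP (with p functions on hydrogen) in a conductor-like polarizable continuum model of acetonitrile, with each barrier counted from the complex of the two partners, wherever nothing else is named; the geometries were optimised in that medium too. Bond orders are Wiberg bond orders in the IAO basis and charges are IAO charges.

Look at S1-C6 and C6-N3, with C6 between the two. Once 2% of the stretch of the path in which the bonds change lies behind, the electronic energy at B3LYP-D3(BJ)/ma-def2-SVP (with p functions on hydrogen) in a conductor-like polarizable continuum model of acetonitrile has come to 6.9 kcal/mol above the complex of the two partners; S1-C6 measures 2.92 Å (bond order 0.04), C6-N3 measures 1.63 Å (0.84).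

Where does the transition state lie? The transition state is reached at 61% of the stretch of the path in which the bonds change.

How far have S1-C6 and C6-N3 come on average at that point? Early or late is judged here by the bond orders: on average the two forming and breaking bonds have come 62% of their way at the transition state (early under 40%, late over 60%), which makes it late; the place on the way, in per cent of the stretch, is a second measure.

How high does it stand? The climb comes out as a barrier of 29.4 kcal/mol at B3LYP-D3(BJ)/ma-def2-SVP (with p functions on hydrogen) in a conductor-like polarizable continuum model of acetonitrile, in electronic energy, above the complex of the two partners. Next to it stands a barrier of 36.3 kcal/mol at ωB97M-V/def2-TZVP//B3LYP-D3(BJ)/ma-def2-SVP (with p functions on hydrogen) in a conductor-like polarizable continuum model of acetonitrile, in electronic energy, above the complex of the two partners.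

Along the path the bonds change in one stage. Turn to S1-C6 and C6-N3 once more, with S1 and N3 on either side of C6. Once 97% of the stretch of the path in which the bonds change lies behind, the electronic energy at B3LYP-D3(BJ)/ma-def2-SVP (with p functions on hydrogen) in a conductor-like polarizable continuum model of acetonitrile has come to 22.2 kcal/mol above the complex of the two partners; S1-C6 measures 1.97 Å (bond order 0.83), C6-N3 measures 2.65 Å (0.05). At 97% of that stretch the path is not yet at its end: the energy there lies 2.8 kcal/mol above the minimum at the product end of the path. The calculation gives a 19.4 kcal/mol reaction energy at B3LYP-D3(BJ)/ma-def2-SVP (with p functions on hydrogen) in a conductor-like polarizable continuum model of acetonitrile, in electronic energy, between the minima at the two ends of the path.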